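In `N#CC[C:1](COC/[CH:2]=[CH:5]/[CH:3]=[CH2:6])=[CH2:7]>>N#CC[C@@:1]12COC[C@H:2]1[CH:5]=[CH:3][CH2:6][CH2:7]2` two bonds have to be made: C6-C7 forms and C2-C1 forms, and no bond is broken outright. The step drawn here, read from left to right, is an intramolecular Diels-Alder reaction. The reactant, `[CH2:6]=[CH:3]/[CH:5]=[CH:2]/COC[C:1](=[CH2:7])CC#N`, is one open chain of carbons with a single oxygen in it, an ether linkage between two methylene groups. At one end of that linkage lies the diene, the four carbons C2, C5, C3 and C6: a double bond joins C2 and C5, a single bond joins C5 and C3, and a double bond joins C3 and C6. C2 bears one hydrogen and a methylene group of the linkage, C5 and C3 bear one hydrogen each, and C6 is a terminal methylene group. At the other end of the linkage lies the second reacting unit, a double bond between C1 and C7. C7 is also a terminal methylene group. C1 bears no hydrogen: it carries the other methylene group of the linkage and a cyanomethyl group. Three atoms, carbon, oxygen and carbon, separate C1 from C2 in the chain. Within the diene, C3-C5 rises to a double bond, while C6-C3 drops to a single bond and C5-C2 drops to a single bond. C7-C1 drops to a single bond as well. The product, `N#CC[C@:1]12[CH2:7][CH2:6][CH:3]=[CH:5][C@@H:2]1COC2`, has two new rings that share C2-C1: a six-membered carbocycle through C1, C2, C5, C3, C6 and C7, and a five-membered ring holding the oxygen. C1 is now a quaternary carbon, and C2 keeps its one hydrogen.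

Both barriers are electronic energies in the gas phase, counted from the reactant at its lowest located minimum, on geometries from B3LYP-D3(BJ)/def2-SVP. From B3LYP/def2-SVP to B3LYP-D3(BJ)/def2-SVP this step's barrier goes from 29.6 kcal/mol to 23.3 kcal/mol: by -6.3 kcal/mol. For that change the class's median is -7.3 kcal/mol over 329 steps computed alike; eight of ten lie between -9.0 kcal/mol and -4.6 kcal/mol; this step lies inside that span. For a next step of this class computed alike: add the class's median to the barrier at B3LYP/def2-SVP and allow for 2.7 kcal/mol: so near the sum came to the barrier at B3LYP-D3(BJ)/def2-SVP in eight of ten or more of these steps. On this step itself 29.6 kcal/mol with the median added gives 22.3 kcal/mol, 1.0 kcal/mol from the 23.3 kcal/mol at B3LYP-D3(BJ)/def2-SVP: within that allowance.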